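Reading the drawing, `C[C:6](=O)[OH:9].C[CH2:1]C>>C[C:6](=O)[CH:1](C)C.[OH2:9]`: C6 is the carboxyl carbon of acetic acid, with a methyl group, a carbonyl oxygen and the hydroxyl oxygen O9 on it, and C1 is the secondary carbon of propane, with two methyl groups, H1 and one further hydrogen on it. In this step, as in every member of its class, a carbon-carbon bond forms, a hydrogen-oxygen bond forms, a carbon-hydrogen bond breaks and a carbon-oxygen bond breaks; the members are steps that start from two molecules, all from a public data set and recomputed here. The sorting looks at the changing bonds and at which of them share an atom, at nothing beyond in the molecules; the members hold up to 10 non-hydrogen atoms. All species are neutral as drawn. The acid offers O9, which carries one hydrogen and sits on C6; propane offers H1 on C1. Two bonds break, C1-H1 in propane and C6-O9 in the acid. Two bonds form, C1-C6 between the two carbons and H1-O9 between that hydrogen and the hydroxyl oxygen. Each of the four reacting atoms stands in two of these bonds. At the saddle point those atoms form a ring of four: C1, H1, O9, C6. New in the product is C1-C6, which joins the old carboxyl carbon to the old secondary carbon of propane and gives methyl isopropyl ketone: C6 now bears C1 in place of O9, and C1 bears C6 in place of H1. O9 now bears the former H1 beside its own hydrogen, and that molecule is water. The two barriers are taken from the separated molecules; one level serves throughout, B3LYP-D3(BJ)/def2-SVP, for geometries and harmonic frequencies too; free energies are for ideal gases at 1 atm each, 298.15 K; in this class two molecules meet at the saddle point. Three terms lead from the electronic barrier to the free energy of activation: zero-point energy, thermal enthalpy, and minus the temperature times the entropy, each as a change. In free energy the barrier of this step reads 83.7 kcal/mol, in electronic energy 74.6 kcal/mol: they differ by the correction, +9.1 kcal/mol. At the saddle point the two partners travel and tumble as one body; the free motion that is lost shows in the entropy term, +12.1 kcal/mol by itself. Counted over 71 of the class's steps, the correction has a median of +8.2 kcal/mol; the middle four fifths reach from +6.4 kcal/mol to +9.4 kcal/mol; the step told here lies inside that range. To estimate a further step of this class, add 8.2 kcal/mol to its electronic barrier and expect to be within 1.8 kcal/mol, as for at least four in five counted steps. Applied here the rule yields 82.8 kcal/mol, the calculation 83.7 kcal/mol; that leaves 0.9 kcal/mol, which is inside the margin.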